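Which bonds change in the step `O=C[CH:1]=[CH2:8].C=[CH:6][CH3:2]>>C=[C:6]=[CH2:2].O=C[CH2:1][CH3:8]`, what separates its barrier between two kinds of calculation, and what does its class offer for a next step? Two bonds have to be made, H6-C1 and H2-C8, and two have to be broken, C6-H6 and C2-H2. A class means here the same pattern of bonds that form, break or change their order, between the same elements; its members are steps of two public data sets, computed anew. One reactant is propenal, `[CH2:8]=[CH:1]C=O`, an aldehyde whose formyl group is attached to a carbon-carbon double bond, C1-C8. C1 bears the formyl group and one hydrogen; C8 is a methylene end with two hydrogens. The other reactant is propene, `C=[CH:6][CH3:2]`. Its C6 is the inner alkene carbon: it bears H6, is joined by a double bond to an unlabelled methylene end, and is joined by a single bond to C2. C2 is the methyl carbon, and H2 is one of its three hydrogens. Both hydrogens pass from propene to propenal in the same step: H6 leaves C6 and goes to C1, while H2 leaves C2 and goes to C8. Each end of the C1-C8 double bond thus receives one hydrogen, and C1-C8 drops to a single bond. On the other partner, C2-C6 rises to a double bond. At the saddle point the reacting atoms form a ring of six atoms: C1, C8, H2, C2, C6 and H6. In the product propadiene, `C=[C:6]=[CH2:2]`, C6 is the central carbon of two double bonds and C2 is a methylene end. In the product propanal, `[CH3:8][CH2:1]C=O`, C1 is a methylene carbon carrying the former H6 and the formyl group, and C8 is a methyl carbon carrying the former H2. The geometries come from B3LYP-D3(BJ)/def2-SVP; the barriers, electronic energies in the gas phase, count from the separated molecules. 53.3 kcal/mol at B3LYP/def2-SVP, 48.4 kcal/mol at B3LYP-D3(BJ)/def2-SVP: this step's barrier moves by -4.9 kcal/mol between the two. In its class, 71 steps computed alike, the same change comes to -5.7 kcal/mol in the median and to between -6.9 kcal/mol and -4.7 kcal/mol in eight of ten: this step lies inside that span. The barrier at B3LYP/def2-SVP with the class's median added came within 1.2 kcal/mol of the barrier at B3LYP-D3(BJ)/def2-SVP in eight of ten or more of these steps: allow for as much on a next step of the class. For this step too the sum came within the allowance: 47.6 kcal/mol, 0.8 kcal/mol from its barrier at B3LYP-D3(BJ)/def2-SVP; taken as it is, the barrier at B3LYP/def2-SVP misses that at B3LYP-D3(BJ)/def2-SVP by 4.9 kcal/mol; this step is one of the 71 steps counted.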